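`C[CH:9]=[C:7]=O.COC(C[CH:4]=[O:6])OC`

As drawn, C9 of the ketene carries a methyl group and a hydrogen, and C4 of the aldehyde carries a hydrogen and a methylene group: `C[CH:9]=[C:7]=O.COC(C[CH:4]=[O:6])OC>>COC(C[C@@H:4]1[C@@H:9](C)[C:7](=O)[O:6]1)OC`. The step drawn here, read from left to right, is a [2+2] cycloaddition of a ketene with a carbonyl compound to a beta-lactone.

The ketene is `C[CH:9]=[C:7]=O`. C9 is double-bonded to C7, and C7 is double-bonded in turn to its own oxygen, which gives C7 no further substituent. The aldehyde is `COC(C[CH:4]=[O:6])OC`. C4 is double-bonded to O6, and the methylene group on C4 links it to an acetal carbon. That acetal carbon bears two methoxy groups and one hydrogen, and it stands one carbon away from C4.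

Each molecule brings two adjacent atoms to the reaction: C9 and C7 from the ketene, C4 and O6 from the aldehyde. Two bonds form between the molecules. C9-C4 is a new bond from the methyl-bearing carbon of the ketene to the carbonyl carbon of the aldehyde. C7-O6 is a new bond from the ketene's carbonyl carbon to the aldehyde oxygen. C9-C7 drops to a single bond. C4-O6 drops to a single bond. The methyl group, the methylene group, the acetal carbon and its two methoxy groups appear in none of these bond changes. One molecule of each reactant enters, and the product holds every atom of both.

The product `COC(C[C@H:4]1[O:6][C:7](=O)[C@@H:9]1C)OC` contains a new four-membered ring of C4, C9, C7 and O6. In that ring C7 bears the carbonyl oxygen, C9 bears the methyl group and a hydrogen, and C4 bears a hydrogen and the side chain with the acetal carbon. C4 and C9 are both drawn as stereocentres, each with a defined configuration.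

In this class two molecules meet at the saddle point; level, geometries and harmonic frequencies: B3LYP-D3(BJ)/def2-SVP; ideal gases, 298.15 K, 1 atm each; barriers count from the separated molecules. The Gibbs free energy of activation is the electronic barrier plus the changes in zero-point energy and thermal enthalpy, plus the entropy term, which is minus the temperature times the change in entropy. The barrier goes from 17.8 kcal/mol in electronic energy to 31.7 kcal/mol in free energy: by +13.9 kcal/mol. The entropy term alone comes to +12.7 kcal/mol: at the saddle point two molecules move as one unit, and free motion has turned into vibration. Over 380 counted reactions of the class: a median of +14.2 kcal/mol, +13.6 kcal/mol to +15.1 kcal/mol for four in five; here it lies inside that range. A margin of 0.9 kcal/mol around the electronic barrier plus 14.2 kcal/mol took in at least four in five of these reactions: keep it for a further reaction. Here: 32.0 kcal/mol by the sum, 31.7 kcal/mol by the calculation: 0.3 kcal/mol apart, inside the margin.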